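I start with the drawing: `n1c(N)nn(C(N(C[CH:1]=[CH2:6])c2c(OC)cc(c[c:8]2)-c2cc(OC)c(cc2)NC(=O)n2cnc(n2)N)=O)c1>>COc1c(NC(n2cnc(n2)N)=O)ccc(-c2c[c:8]3[C@H:1](CN(C(=O)n4nc(N)nc4)c3c(OC)c2)[CH2:6])c1`. C8 is a ring carbon and bears the unpaired electron. Next to it stands the ring carbon that bears the nitrogen. That nitrogen carries the allyl group and a carbonyl group joined to an aminotriazole ring. A methoxy group sits on the other side of the nitrogen-bearing carbon. In the allyl group, C1 is the internal alkene carbon and C6 is the terminal one. A methylene links C1 to the nitrogen. One bond must form, and that is C1-C8. C6-C1 drops to a single bond, and C6 carries the unpaired electron in the product.

In kind, the step is a five-membered ring closure by an aryl radical on an allyl group.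

What should this cost? The forecaster reasoned that an aryl radical would be very reactive, with its unpaired electron in an in-plane orbital. It expected a strongly exothermic closure and an early transition state with a long forming bond. The forecaster reasoned that the short tether would somewhat compress that geometry. It thought that bringing the alkene to the in-plane orbital would add to the electronic barrier. It expected the lost rotational freedom to add a little more in free energy.

I turn to the transition state. The forming bond comes out with C1-C8 of length 2.32 Å at the transition state. The guess of 2.27 Å for C1-C8 proved 0.05 Å too short. The alkene bond shows a C6-C1 separation of 1.32 Å at the reactant end of the path and a C6-C1 distance of 1.34 Å at the saddle. The closed ring has a C1-C8 separation of 1.53 Å at the path's product end, with C6-C1 of length 1.49 Å at the path's product end.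

Now the energy. Counting starts at the minimum at the start of the path, in gas-phase free energy (low modes treated after Grimme, 298 K, 1 atm). The geometries and energies stem from the neural network potential OrbMol v2. For this closure the calculation yields a barrier that comes to 5.9 kcal/mol. The blind forecast of 6.5 kcal/mol for the barrier came out 0.6 kcal/mol too high. Where does the step finish? I read a -31.4 kcal/mol reaction energy from one end of the path to the other. The barrier belongs to one starting conformer. The potential stands in for ωB97M-V in def2-TZVPD.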